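I start with what is drawn: `[N-:9]=[N+:1]=[O:4].COC[C:6]1=[CH:2]CCC1>>COC[C@:6]12CCC[C@H:2]1[O:4][N:1]=[N:9]2`. C6 carries the methoxymethyl group and belongs to a ring of five carbons. C2 is its neighbour across the ring double bond and carries one hydrogen. On the other partner, O4 stands at one end of a three-atom chain and N9 at the other end, with formal negative charge, and N1 sits between them with formal positive charge.

Now the bonds. O4-C2 forms. N9-C6 forms. So the oxygen end goes to the carbon with the hydrogen, and the nitrogen end goes to the carbon with the methoxymethyl group. C2-C6 drops to a single bond. O4-N1 drops to a single bond. As drawn, from left to right, this step is a 1,3-dipolar cycloaddition of nitrous oxide to an alkene. At the saddle point the reacting atoms form a ring of five atoms.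

That saddle point and the minima on both sides were optimised at B3LYP-D3(BJ)/def2-SVP. Every other level here is a single point on those geometries. Two questions stay open. What does each other level do to the barrier? And what value does the reaction energy take at each level?

I fix the convention before I touch a number: unless the sentence names something else, read every energy as electronic energy at B3LYP-D3(BJ)/def2-SVP in the gas phase and every barrier as measured from the separated molecules.

I take the shifts level by level, one name at a time. With B3LYP-D3(BJ)/def2-SVP as the reference, M06-2X/6-311+G(d,p)//B3LYP-D3(BJ)/def2-SVP gives a barrier, counted from the separated molecules, that is 4.5 kcal/mol higher, in electronic energy in the gas phase. Its partner with the other basis set comes next: with B3LYP-D3(BJ)/def2-SVP as the reference, M06-2X/6-31G(d)//B3LYP-D3(BJ)/def2-SVP gives a barrier, counted from the separated molecules, that is 3.1 kcal/mol higher, in electronic energy in the gas phase. Now a new name: with B3LYP-D3(BJ)/def2-SVP as the reference, PBE0-D3(BJ)/def2-SVP//B3LYP-D3(BJ)/def2-SVP moves the barrier, counted from the separated molecules, by no more than 0.7 kcal/mol, in electronic energy in the gas phase: the two values count as about the same. Its partner with the other basis set is next: with B3LYP-D3(BJ)/def2-SVP as the reference, PBE0-D3(BJ)/def2-TZVP//B3LYP-D3(BJ)/def2-SVP gives a barrier, counted from the separated molecules, that is 3.9 kcal/mol higher, in electronic energy in the gas phase. One level remains: with B3LYP-D3(BJ)/def2-SVP as the reference, ωB97M-V/def2-TZVP//B3LYP-D3(BJ)/def2-SVP gives a barrier, counted from the separated molecules, that is 5.7 kcal/mol higher, in electronic energy in the gas phase.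

The shifts are done, so I turn to the barriers themselves, in the same order of levels. How high is the saddle point at each one? The barrier in electronic energy above the separated molecules in the gas phase, always with the saddle point and the minima on both sides as optimised at B3LYP-D3(BJ)/def2-SVP, comes to 20.6 kcal/mol at B3LYP-D3(BJ)/def2-SVP, 25.1 kcal/mol at M06-2X/6-311+G(d,p), 23.7 kcal/mol at M06-2X/6-31G(d), 21.3 kcal/mol at PBE0-D3(BJ)/def2-SVP, 24.5 kcal/mol at PBE0-D3(BJ)/def2-TZVP and 26.3 kcal/mol at ωB97M-V/def2-TZVP.

Now the other end of the path. Where does the product side lie at each level? I start at the level of the geometry, with a reaction energy of -13.6 kcal/mol at B3LYP-D3(BJ)/def2-SVP in the gas phase, in electronic energy, between the separate, relaxed molecules of the two sides. Then comes a reaction energy of -19.7 kcal/mol at M06-2X/6-311+G(d,p)//B3LYP-D3(BJ)/def2-SVP in the gas phase, in electronic energy, between the separate, relaxed molecules of the two sides. Its partner with the other basis set gives a reaction energy of -23.4 kcal/mol at M06-2X/6-31G(d)//B3LYP-D3(BJ)/def2-SVP in the gas phase, in electronic energy, between the separate, relaxed molecules of the two sides. The next name brings a reaction energy of -18.2 kcal/mol at PBE0-D3(BJ)/def2-SVP//B3LYP-D3(BJ)/def2-SVP in the gas phase, in electronic energy, between the separate, relaxed molecules of the two sides. Its partner gives a reaction energy of -15.3 kcal/mol at PBE0-D3(BJ)/def2-TZVP//B3LYP-D3(BJ)/def2-SVP in the gas phase, in electronic energy, between the separate, relaxed molecules of the two sides. I close the list with a reaction energy of -17.9 kcal/mol at ωB97M-V/def2-TZVP//B3LYP-D3(BJ)/def2-SVP in the gas phase, in electronic energy, between the separate, relaxed molecules of the two sides.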